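Note to self, the step with its labels: `Cl[C:3]1=[CH:7]C[CH:9]=[CH:2]1.c1coc([C:5](c2ccco2)=[S:8])c1>>Cl[C:3]1=[CH:2][C@H:9]2C[C@@H:7]1[C:5](c1ccco1)(c1ccco1)[S:8]2`.

The diene sits in a five-membered ring. Chlorine sits on C3, one of the two inner diene carbons, and C3 is bonded to C7 and C2. C2 carries one hydrogen, and so do C7 and C9, the two ends of the diene. A methylene carbon links C7 and C9 and is the only other ring member. The double bonds of the ring are C7-C3 and C2-C9. On the other partner, C5 bears two furan rings and a double bond to S8, and S8 has no other substituent.

Two bonds form, C7-C5 and C9-S8. C5-S8 drops to a single bond, C7-C3 and C2-C9 drop to single bonds, and C3-C2 rises to a double bond. The chlorine stays on C3.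

As drawn, from left to right, this step is a hetero-Diels-Alder reaction of a diene with a thiocarbonyl compound.

Open questions for this one saddle point: how high is it, and from where is it counted? Does the number move when the level changes, and by how much? What does a continuum medium do to it?

What follows is electronic energy at ωB97M-V/def2-TZVP on geometries from B3LYP-D3(BJ)/def2-SVP in the gas phase, with each barrier counted from the separated molecules, wherever nothing else is named. For this saddle point the calculation gives a barrier of 7.1 kcal/mol in electronic energy above the separated molecules at ωB97M-V/def2-TZVP//B3LYP-D3(BJ)/def2-SVP in the gas phase.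

The two partners also form a complex, the minimum at the reactant end of the path, and that minimum is a second starting point. With that complex as the zero, the saddle point has a barrier of 14.8 kcal/mol in electronic energy above the complex of the two partners at ωB97M-V/def2-TZVP//B3LYP-D3(BJ)/def2-SVP in the gas phase. How far apart do the two zeros lie? Counted from the complex of the two partners the barrier in electronic energy at B3LYP-D3(BJ)/def2-SVP in the gas phase is 10.7 kcal/mol higher than counted from the separated molecules. One caution: in a basis of this size each partner borrows the other's basis functions once the two are close, which lowers the complex and the transition state by a few kcal/mol against the separated molecules (basis-set superposition).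

Next question: what does the method do to the number at fixed structures?

Keeping the structures of the saddle point and of the minima on both sides as B3LYP-D3(BJ)/def2-SVP gave them, the barrier in electronic energy above the separated molecules in the gas phase is 2.7 kcal/mol at B3LYP-D3(BJ)/def2-SVP, 5.0 kcal/mol at B3LYP-D3(BJ)/6-31G(d), 7.9 kcal/mol at M06-2X/def2-TZVP, 7.2 kcal/mol at ωB97X-D/def2-SVP and 7.1 kcal/mol at ωB97M-V/def2-TZVP. Each shift against the geometry's own level gets its own line in these notes. First, going from B3LYP-D3(BJ)/def2-SVP to B3LYP-D3(BJ)/6-31G(d)//B3LYP-D3(BJ)/def2-SVP, in electronic energy in the gas phase, raises the barrier, counted from the separated molecules, by 2.3 kcal/mol. Next, going from B3LYP-D3(BJ)/def2-SVP to ωB97X-D/def2-SVP//B3LYP-D3(BJ)/def2-SVP, in electronic energy in the gas phase, raises the barrier, counted from the separated molecules, by 4.5 kcal/mol. Last of the three, going from B3LYP-D3(BJ)/def2-SVP to M06-2X/def2-TZVP//B3LYP-D3(BJ)/def2-SVP, in electronic energy in the gas phase, raises the barrier, counted from the separated molecules, by 5.2 kcal/mol.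

Then the medium, four continuum settings in turn. The barrier, counted from the separated molecules, rises by 1.3 kcal/mol on the way from the gas phase into a conductor-like polarizable continuum model of toluene, at B3LYP-D3(BJ)/def2-SVP, in electronic energy, and the barrier, counted from the separated molecules, rises by 3.0 kcal/mol on the way from the gas phase into the SMD (solvation model based on density) continuum model of toluene, at B3LYP-D3(BJ)/def2-SVP, in electronic energy. The barrier, counted from the separated molecules, rises by 2.7 kcal/mol on the way from the gas phase into a conductor-like polarizable continuum model of acetonitrile, at B3LYP-D3(BJ)/def2-SVP, in electronic energy, and the barrier, counted from the separated molecules, rises by 3.6 kcal/mol on the way from the gas phase into the SMD (solvation model based on density) continuum model of acetonitrile, at B3LYP-D3(BJ)/def2-SVP, in electronic energy.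

Where does the step lead?

The step shows a -7.1 kcal/mol reaction energy in electronic energy between the minima at the two ends of the path at B3LYP-D3(BJ)/def2-SVP in the gas phase. It has a -17.3 kcal/mol reaction energy in electronic energy between the minima at the two ends of the path at ωB97M-V/def2-TZVP//B3LYP-D3(BJ)/def2-SVP in the gas phase.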